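`C[C:4](=[O:3])/[CH:8]=[CH:2]/C(F)(F)F.CC(C)O[CH:9]=[CH2:7]`

On the first partner, C4 carries a methyl group and the carbonyl oxygen O3, and its neighbour C8 is joined by a double bond to C2, which bears the trifluoromethyl group. On the second partner, C9 holds the isopropoxy oxygen and is joined by a double bond to C7, a methylene end. The reaction as drawn is `C[C:4](=[O:3])/[CH:8]=[CH:2]/C(F)(F)F.CC(C)O[CH:9]=[CH2:7]>>CC(C)O[C@H:9]1[O:3][C:4](C)=[CH:8][C@@H:2](C(F)(F)F)[CH2:7]1`. The step drawn here, read from left to right, is a hetero-Diels-Alder reaction of a heterodiene with an alkene. Two bonds form, C2-C7 and O3-C9, and the product as drawn holds a ring of six atoms. C8-C4 rises to a double bond, while C4-O3, C2-C8 and C7-C9 each drop to a single bond.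

From the structures, the forecaster reasoned that O3 and the trifluoromethyl group would deplete the C2 end of the heterodiene. The isopropoxy oxygen should push density onto C7 and leave C9 electron-deficient. The forecaster expected C2-C7 to form ahead of O3-C9, with the carbon-oxygen bond still long and weak at the transition state. The forecaster judged that the alkoxy group on C9 would stabilize the charge separation, and that the transition state should come early. The forecaster expected the strong donor and acceptor groups to lower the barrier above the complex. It expected no intermediate, and a single transition state should carry the path in one stage.

The path can now be taken from the reactant end. For all that comes, unless the sentence names something else, read every energy as electronic energy at B3LYP-D3(BJ)/def2-SVP in the gas phase and every barrier as measured from the complex of the two partners. The bond orders are of Wiberg's kind, in the IAO basis. For the contacts C2-C7 and O3-C9, the calculation finds that the point at 1% of the stretch of the path in which the bonds change has an electronic energy at B3LYP-D3(BJ)/def2-SVP in the gas phase of 4.7 kcal/mol above the complex of the two partners, with 2.58 Å for C2-C7 (bond order 0.09), 2.78 Å for O3-C9 (0.03).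

Where does the transition state lie? The transition state comes at 37% of the stretch of the path in which the bonds change. The blind forecast that the transition state would be early holds: the two forming bonds have made 33% of their change in bond order at the transition state, on average: by that measure (under 40% early, over 60% late) it is early; where it lies on the way, in per cent of the stretch, is another measure.

How high is that saddle point? The calculation assigns it an 18.0 kcal/mol barrier at ωB97M-V/def2-TZVP//B3LYP-D3(BJ)/def2-SVP in the gas phase, in electronic energy, above the complex of the two partners. On the energies of the geometry itself, the saddle point stands at a 13.3 kcal/mol barrier at B3LYP-D3(BJ)/def2-SVP in the gas phase, in electronic energy, above the complex of the two partners. The blind forecast of 15.0 kcal/mol for the barrier in electronic energy above the complex of the two partners at B3LYP-D3(BJ)/def2-SVP in the gas phase turned out 1.7 kcal/mol too high, which counts as a hit.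

Do the two bonds change together or one after the other? The blind forecast that C2-C7 would change before O3-C9 along the path holds: along the path C2-C7 changes before O3-C9. Placed on the stretch, C2-C7 has made half of its change by 37% of the stretch of the path in which the bonds change, and O3-C9 has made half of its change by 70% of that stretch. On the shape of the path, the blind forecast that the path would run in one stage holds: along the path the bonds change in one stage.

Turning back to C2-C7 and O3-C9, the point at 99% of the stretch of the path in which the bonds change has an electronic energy at B3LYP-D3(BJ)/def2-SVP in the gas phase of 17.2 kcal/mol below the complex of the two partners, with 1.54 Å for C2-C7 (bond order 0.97), 1.59 Å for O3-C9 (0.80). The path goes on beyond the point at 99% of that stretch: the energy there is still 13.9 kcal/mol above the minimum at the product end of the path. The step as a whole comes with a reaction energy of -31.1 kcal/mol at B3LYP-D3(BJ)/def2-SVP in the gas phase, in electronic energy, between the minima at the two ends of the path.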